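`CC(C)(C)[C:6]1=[CH:1][CH2:3]C[CH2:8]1`

A tert-butyl group sits on C6, and C1, C3 and C8 carry only hydrogen beyond their ring bonds, in the reaction as drawn: `CC(C)(C)[C:6]1=[CH:1][CH2:3]C[CH2:8]1>>CC(C)(C)[C:6]1=[CH:8]C[CH:3]=[CH:1]1.[H][H]`. As drawn, from left to right, this step is a loss of dihydrogen from a five-membered ring (a 1,4-elimination across the ring).

What is the reactant? It is a neutral cyclopentene with five ring carbons: C6, C1, C3, C8 and one unlabelled methylene carbon. The ring double bond joins C6 to C1. C6 bears the tert-butyl group and no hydrogen, and C1 bears one hydrogen. C3 and C8 are methylene carbons. C3 is bonded to C1 and C8 is bonded to C6, which makes the labelled carbons a chain running C3, C1, C6, C8. The unlabelled methylene links the two ends of that chain and closes the ring.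

Which hydrogens are lost? H3 stands on C3 and H8 stands on C8, one from each methylene carbon. H3-C3 breaks and C8-H8 breaks. H3-H8 forms, the one bond of the step marked as new, and it makes the second product, dihydrogen.

What changes among the ring carbons? No ring bond breaks. C3-C1 rises to a double bond, C6-C8 rises to a double bond, and C1-C6 drops to a single bond. The unlabelled methylene takes part in none of these changes.

What is new in the product? The ring is now a cyclopentadiene with two double bonds, and C3 and C8 each bear one hydrogen.

Counted from the reactant at its lowest located minimum: electronic energies, gas phase, geometries from B3LYP-D3(BJ)/def2-SVP throughout. This step's barrier reads 63.1 kcal/mol at B3LYP/def2-SVP and 61.0 kcal/mol at B3LYP-D3(BJ)/def2-SVP, a move by -2.1 kcal/mol. In its class, 149 steps computed alike, the same change comes to -1.5 kcal/mol in the median and to between -2.1 kcal/mol and -0.9 kcal/mol in eight of ten: this step lies at the lower edge of that span. What to allow for on a next step of this class computed alike: 0.6 kcal/mol around the barrier at B3LYP/def2-SVP with the class's median added, as in eight of ten or more of these steps. On this step itself 63.1 kcal/mol with the median added gives 61.6 kcal/mol, 0.6 kcal/mol from the 61.0 kcal/mol at B3LYP-D3(BJ)/def2-SVP: within that allowance.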